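The nitrile sulfide `FC(F)[C:7]#[N+:1][S-:5]` carries a difluoromethyl group on C7, and C7 is joined by a triple bond to N1. N1 bears a formal positive charge and is bonded to S5, the terminal atom, which bears a formal negative charge. N1 and S5 carry no further group. The imine `C[C:8](C)=[N:3]C1CC1` has its carbon-nitrogen double bond between C8 and N3. C8 carries two methyl groups, and N3 carries a cyclopropyl group, a three-membered ring. Each partner thus offers two reacting atoms, C7 and S5 on one side, C8 and N3 on the other. The whole step is drawn as `FC(F)[C:7]#[N+:1][S-:5].C[C:8](C)=[N:3]C1CC1>>C[C:8]1(C)[C:7](C(F)F)=[N:1][S:5][N:3]1C1CC1`. The step drawn here, read from left to right, is a 1,3-dipolar cycloaddition of a nitrile sulfide to an imine. This way round is one of two ways in which these two partners could add; calculation alone does not settle which way such partners take in an experiment.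

Two bonds form in this drawing: C7-C8 links the two carbon atoms, and S5-N3 links the sulfur atom to the imine nitrogen atom. As drawn, C8-N3 drops to a single bond, and C7-N1 passes from a triple to a double bond. The product `C[C:8]1(C)[C:7](C(F)F)=[N:1][S:5][N:3]1C1CC1` contains a five-membered ring of two carbon atoms, two nitrogen atoms and one sulfur atom. In it the two methyl groups remain on C8, the cyclopropyl group remains on N3 and the difluoromethyl group remains on C7. C8 now holds four single bonds, and S5 has N1 and N3 as its neighbours.

Energies are given in electronic energy at B3LYP-D3(BJ)/def2-SVP in the gas phase and a barrier is counted from the complex of the two partners, unless something else is named. By bond order is meant the Wiberg bond order in the IAO basis. The atoms to look at along the path are C7 and C8, and S5 and N3. Once 25% of the stretch of the path in which the bonds change lies behind, the electronic energy at B3LYP-D3(BJ)/def2-SVP in the gas phase has come to 16.7 kcal/mol above the complex of the two partners; C7-C8 measures 2.26 Å (bond order 0.22), S5-N3 measures 2.67 Å (0.18). Where does the transition state lie? The transition state comes at 32% of the stretch of the path in which the bonds change. How far have the two forming bonds come at that point? The two forming bonds have made 31% of their change in bond order at the transition state, on average: by that measure (under 40% early, over 60% late) it is early; where it lies on the way, in per cent of the stretch, is another measure. How high is the barrier? The calculation gives a barrier of 17.2 kcal/mol above the complex of the two partners, in electronic energy at B3LYP-D3(BJ)/def2-SVP in the gas phase. Beside it stands a barrier of 20.5 kcal/mol above the complex of the two partners, in electronic energy at ωB97M-V/def2-TZVP//B3LYP-D3(BJ)/def2-SVP in the gas phase. Along the path the bonds change in one stage.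

On the other side of the transition state, the atoms to look at are again C7 and C8, and S5 and N3. Once 98% of the stretch of the path in which the bonds change lies behind, the electronic energy at B3LYP-D3(BJ)/def2-SVP in the gas phase has come to 16.9 kcal/mol below the complex of the two partners; C7-C8 measures 1.55 Å (bond order 0.94), S5-N3 measures 2.01 Å (0.83). The path goes on beyond the point at 98% of that stretch: the energy there is still 9.4 kcal/mol above the minimum at the product end of the path. The step has a -26.3 kcal/mol reaction energy between the minima at the two ends of the path, in electronic energy at B3LYP-D3(BJ)/def2-SVP in the gas phase. On the same geometries the more reliable ωB97M-V/def2-TZVP gives this step a reaction energy of -39.4 kcal/mol.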